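We begin at the metal and the groups beside it: `[Rh+2:3]<-1<-2<-3<-4(<-[n:5]5c(cccc5)-c5nccc([cH:4]5)-c5c[nH]nc5-c5ncccc5)([O:2]C(C(C)(C)C)=[O:6])<-[cH]5[cH]1[cH-]2[cH]4[cH]35>>[Rh+2:3]<-1<-2<-3<-4<-5(<-[cH-]6[cH]4[cH]1[cH]2[cH]63)(<-[O:2]=C([OH:6])C(C)(C)C)[c:4]1c(ccnc1-c1cccc[n:5]15)-c1c(-c2ncccc2)n[nH]c1`

Arrows in the drawing mark atoms through which ligands lend electrons to the metal, and arrows from neighbouring carbons stand together for one side-on hold. At the start Rh3 holds cyclopentadienyl and pivalate, and N5 of a pyridine ring sits on Rh3 as well. The energies and geometries were produced by OrbMol v2 (a neural network potential). By the drawing, Rh3-C4 and H4-O6 form, and C4-H4 breaks. What happens here is a carbon-hydrogen cleavage at rhodium in which a bound carboxylate takes the hydrogen.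

Let us read the atoms in turn. The pivalate hangs on Rh3 by O2 alone, and its other oxygen, O6, stands free. H4 sits on C4, in a second pyridine ring joined by one bond to the ring of N5. That second ring also carries a pyrazole, which bears another pyridine. The new link to C4 makes a five-membered ring containing Rh3, N5 and C4.

The drawing leaves us with questions. Does C4 already reach the metal when the step begins? The drawing leaves it out, but at the start C4 is in contact with Rh3. What came before this starting point? Opening the carboxylate chelate comes before this step and is not in the barrier. How far has H4 travelled at the top? At the outset C4-H4 is 1.11 Å, at the top 1.30 Å; at the top H4-O6 is 1.36 Å, at the finish 0.98 Å. How far along is the new link to the metal? At the top Rh3-C4 stands at 2.18 Å; it is 2.44 Å at the outset and 2.04 Å at the finish. Does O2 stay on Rh3 throughout, as the carbonyl oxygen of the acid at the finish? Rh3-O2 moves from 2.03 Å at the outset to 2.07 Å at the top and to 2.14 Å at the finish.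

What shape does the passing hydrogen take? The angle C4-H4-O6 measures 167° at the top, and the angle O2-Rh3-C4 is 101° at the top. At the top the angle N5-Rh3-C4 is 78°, at the finish 79°.

We turn to the energies. OrbMol v2 imitates ωB97M-V/def2-TZVPD; a small network taught at that level on similar steps corrected the electronic energies. The whole holds a single positive charge overall, and no counterion was included. The scale is gas-phase electronic energy, from the first minimum. From there we read off a barrier that comes to 4.1 kcal/mol. The barrier rests on a single initial conformer. The end lies 11.6 kcal/mol below the start. Zero-point energy is not part of the electronic energies, and a hydrogen moves in this step.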